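Two bonds have to be made in `C/[N:6]=[N+:1](\C)[N-:7]C(=O)C(F)(F)F.Cl[C:9]#[CH:4]>>C[N:6]1[N:1](C)[N:7](C(=O)C(F)(F)F)[C:9](Cl)=[CH:4]1`, N6-C4 and N7-C9: which other bonds change, and what does each reacting atom carry?

As drawn, from left to right, this step is a 1,3-dipolar cycloaddition of an azimine to an alkyne.

Take the two molecules on the left one at a time. `C/[N:6]=[N+:1](\C)[N-:7]C(=O)C(F)(F)F` is an open chain of three nitrogens, N6, N1 and N7. N6 carries a methyl group and is double-bonded to N1. N1 carries the second methyl group and the formal positive charge. N7 carries the formal negative charge and a trifluoroacetyl group, attached through its carbonyl carbon. The partner, `[CH:4]#[C:9]Cl`, is a two-carbon alkyne with a triple bond between C4 and C9, chlorine on C9 and hydrogen on C4.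

The two ends of the nitrogen chain take up the two alkyne carbons: the hydrogen-bearing carbon pairs with the methyl-bearing N6, and the chlorine-bearing carbon pairs with the acyl-bearing N7. No pair of atoms comes apart here. What gives way is multiple bonding: N6-N1 drops to a single bond, and C4-C9 drops to a double bond.

The right side is one molecule, `C[N:6]1[CH:4]=[C:9](Cl)[N:7](C(=O)C(F)(F)F)[N:1]1C`, with a ring of five atoms: three nitrogens in a row and two carbons. The formal charges on N1 and N7 are gone, and the product is drawn with none.

Throughout this class two molecules become one; the geometries, the harmonic frequencies and the energies all come from one level, B3LYP-D3(BJ)/def2-SVP in the gas phase; each reaction energy is the difference between the separate, relaxed molecules of the two sides: what the product side has, less what the reactant side has; 298.15 K, every species an ideal gas at 1 atm.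

The electronic reaction energy of this step, -65.7 kcal/mol, becomes -48.6 kcal/mol in free energy: the correction amounts to +17.1 kcal/mol.

Two molecules end as one, so free motion has turned into vibration: the entropy term alone comes to +14.4 kcal/mol; the remaining +2.7 kcal/mol of the correction comes from zero-point energy and thermal enthalpy.

Over all 22,021 computed steps in which two molecules become one, whatever their class, none larger than 28 non-hydrogen atoms, the correction has a median of +18.1 kcal/mol, and four in five lie between +16.1 kcal/mol and +19.7 kcal/mol; where no class is known, add 18.1 kcal/mol to the electronic reaction energy and keep a margin of 2.0 kcal/mol. That margin comes from the classes counted, most of them cycloadditions, and does not hold for every class: many steps that join two molecules add only about 15 kcal/mol.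

Set apart as this class, 413 counted steps show a median correction of +17.3 kcal/mol, with +15.5 kcal/mol to +18.9 kcal/mol for four in five; this step's own correction lies inside that range.

On a further step of the class the estimate of the reaction energy in free energy is its electronic reaction energy plus 17.3 kcal/mol, give or take 1.8 kcal/mol (how far that range reaches from its median); both margins are on the correction between the two kinds of energy, neither on the level's own error.

On this step the coarser rule gives -47.6 kcal/mol against -48.6 kcal/mol computed: 1.0 kcal/mol apart, inside the coarser rule's margin of 2.0 kcal/mol.

The class's rule, worked likewise: -65.7 kcal/mol plus 17.3 kcal/mol gives -48.4 kcal/mol, 0.2 kcal/mol from the computed -48.6 kcal/mol, inside the class's margin of 1.8 kcal/mol; on this step the class's rule is the closer of the two. B3LYP-D3(BJ)/def2-SVP puts this step's electronic reaction energy too low: on the same geometries ωB97M-V/def2-TZVP gives -63.2 kcal/mol.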